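`CC(=O)c1ccc([C@H:3]2[CH:5]=[CH:1][CH2:4]2)cc1`

The bond to be broken in this step is C3-C4, and the step as drawn is `CC(=O)c1ccc([C@H:3]2[CH:5]=[CH:1][CH2:4]2)cc1>>CC(=O)c1ccc(/[CH:3]=[CH:5]\[CH:1]=[CH2:4])cc1`. The step drawn here, read from left to right, is an electrocyclic ring opening of a cyclobutene.

The reactant, `CC(=O)c1ccc([C@H:3]2[CH:5]=[CH:1][CH2:4]2)cc1`, has two rings joined by one carbon-carbon bond: a ring of four carbons and a benzene ring. The four-carbon ring runs from C3 to C5, on to C1, on to C4 and back to C3. C5 and C1 share the ring's one double bond, and each bears one hydrogen. C4 is the ring's methylene carbon, with two hydrogens. C3 is a saturated ring carbon bearing one hydrogen and the benzene ring, and it is drawn as a stereocentre. Para to C3 on the benzene ring stands an acetyl group, which has no label and keeps all its bonds in this step. The benzene ring also keeps all its bonds.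

Four bonds of the four-carbon ring change. C3-C4 breaks, and the ring is open. C3-C5 rises to a double bond. C1-C4 rises to a double bond. C5-C1 drops to a single bond.

The product, `[CH2:4]=[CH:1]/[CH:5]=[CH:3]\c1ccc(C(C)=O)cc1`, is an open-chain diene. Its new C3-C5 double bond has the benzene ring on C3, drawn cis to C1 across that bond. Its new C1-C4 double bond ends the chain in a methylene group at C4. C3 is a stereocentre no longer.

Both barriers count from the reactant at its lowest located minimum, at B3LYP-D3(BJ)/def2-SVP in the gas phase, with geometries and harmonic frequencies of that level; in this class one molecule passes through the saddle point. Vibrations keep half a quantum each even at absolute zero: the zero-point energy; its change on the way to the saddle point goes into the barrier. The barrier goes from 34.7 kcal/mol in electronic energy to 32.8 kcal/mol with zero-point energy: by -1.9 kcal/mol. Over 208 counted reactions of the class: a median of -1.8 kcal/mol, -2.1 kcal/mol to -1.6 kcal/mol for four in five. Among these reactions a correction of -1.8 kcal/mol brought the electronic barrier to the one with zero-point energy, within a margin of 0.3 kcal/mol, in at least four cases in five. Here: 34.7 kcal/mol less 1.8 kcal/mol leaves 32.9 kcal/mol, against 32.8 kcal/mol computed: 0.1 kcal/mol apart, inside the margin.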